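In `C[C:9]#[N+:6][C-:5](c1cccc(F)c1)[CH:7]=[CH2:1]>>C[C:9]1=[N:6][C:5](c2cccc(F)c2)=[CH:7][CH2:1]1`, the bond that has to be made is C9-C1, and no bond has to be broken outright. The reactant is an open chain running from C1 through C7, C5 and N6 to C9, overall neutral but with formal charges on two neighbouring atoms. N6 carries the positive charge, and it is triply bonded to C9, which bears a methyl group. C5 carries the negative charge and is singly bonded to N6. C5 bears two groups: a phenyl ring with fluorine in the meta position, and a vinyl group made up of the CH carbon C7 and the terminal methylene carbon C1. The reaction joins the two ends of this chain. C9-C1 forms, and C1 is then bonded to both C7 and C9. In the same step C7-C1 drops to a single bond, C5-C7 rises to a double bond, and C9-N6 goes from a triple to a double bond. The product is a neutral ring of five atoms, one of them nitrogen, and it carries no formal charges.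

Of this reaction's class 42 reactions are computed by us and summarised on a card (the numbers of one class's reactions, counted together); each is, as drawn, a 1,5-electrocyclisation of a C-vinyl nitrile ylide; they all start from a C-vinyl nitrile ylide with methyl on the nitrile carbon and a second group on the carbanion carbon. The setting: electronic energy, ωB97M-V/def2-TZVP//B3LYP-D3(BJ)/def2-SVP, the gas phase; a barrier is measured from the minimum at the reactant end of the path. Eight of ten barriers of the card lie between 7.8 kcal/mol and 9.3 kcal/mol; the median is 8.9 kcal/mol. The card checks itself: one member is left out and estimated by the median of the rest, and so each in turn; the mean miss is 0.4 kcal/mol, and 98% of the members are met within two kcal/mol. For this reaction, left out of the count, the card says 8.9 kcal/mol. This reaction's own calculation finds a barrier of 9.0 kcal/mol. Held against the range that eight in ten of the card's barriers fill, this barrier lies inside it. 0.1 kcal/mol too low: so the estimate came out, a miss smaller than the card's mean error of 0.4 kcal/mol. At the saddle point, eight of ten of the card's reactions show C9-C1 at 2.41 Å to 2.47 Å; estimate 2.43 Å, calculation 2.42 Å.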